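`O=[N+]([O-])c1cccc([C:2]#[N+:8][O-:9])c1.O=C[C:3](Cl)=[CH2:1]`

I start with the ring in which the bonds change. At the saddle point the reacting atoms form a ring of five atoms: C1, C2, N8, O9 and C3. Now the step as drawn: `O=[N+]([O-])c1cccc([C:2]#[N+:8][O-:9])c1.O=C[C:3](Cl)=[CH2:1]>>O=C[C@@:3]1(Cl)[O:9][N:8]=[C:2](c2cccc([N+](=O)[O-])c2)[CH2:1]1`. As drawn, from left to right, this step is a 1,3-dipolar cycloaddition of a nitrile oxide to an alkene.

I read the left side. C2 carries the benzene ring with its nitro group and is joined to N8 by a triple bond. N8 carries O9. In the other molecule, C1 is a methylene end, double-bonded to C3. C3 carries the chlorine and the carbonyl group. Now the right side. C2-C1 forms. O9-C3 forms. That makes two new bonds. C1-C3 drops to a single bond. C2-N8 is drawn triple on the left and double on the right. The saddle point is s-cis: the oxygen of the carbonyl group on C3 lies on the same side of its bond to C3 as the double bond C1-C3.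

Next I fix the geometry. The saddle point and the minima on both sides were optimised at B3LYP-D3(BJ)/def2-SVP in the gas phase. Two other levels are single points on those geometries: B3LYP/6-31G(d) and B3LYP-D3(BJ)/def2-TZVP. I take them in that order. What does going to each one do to the barrier? How high is the barrier at each level? What reaction energy does each level give?

I settle the terms now: energies are given in electronic energy at B3LYP-D3(BJ)/def2-SVP in the gas phase and a barrier is counted from the separated molecules, unless something else is named.

I turn to the shifts. Set against B3LYP-D3(BJ)/def2-SVP, B3LYP/6-31G(d)//B3LYP-D3(BJ)/def2-SVP raises the barrier, counted from the separated molecules, by 6.4 kcal/mol; both barriers are in electronic energy in the gas phase. Now the second of the two. Set against B3LYP-D3(BJ)/def2-SVP, B3LYP-D3(BJ)/def2-TZVP//B3LYP-D3(BJ)/def2-SVP raises the barrier, counted from the separated molecules, by 2.8 kcal/mol; both barriers are in electronic energy in the gas phase.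

Now I want the barriers themselves, with the geometry's own level at the head and the other two in the order I used. The calculation gives a 4.6 kcal/mol barrier above the separated molecules, in electronic energy at B3LYP-D3(BJ)/def2-SVP in the gas phase. Next comes an 11.0 kcal/mol barrier above the separated molecules, in electronic energy at B3LYP/6-31G(d)//B3LYP-D3(BJ)/def2-SVP in the gas phase. Then I have a 7.4 kcal/mol barrier above the separated molecules, in electronic energy at B3LYP-D3(BJ)/def2-TZVP//B3LYP-D3(BJ)/def2-SVP in the gas phase.

One question is left: the two ends of the step. I go through the levels in the same order. The step comes out with a reaction energy of -44.8 kcal/mol between the separate, relaxed molecules of the two sides, in electronic energy at B3LYP-D3(BJ)/def2-SVP in the gas phase. Next comes a reaction energy of -41.3 kcal/mol between the separate, relaxed molecules of the two sides, in electronic energy at B3LYP/6-31G(d)//B3LYP-D3(BJ)/def2-SVP in the gas phase. And I close with a reaction energy of -40.6 kcal/mol between the separate, relaxed molecules of the two sides, in electronic energy at B3LYP-D3(BJ)/def2-TZVP//B3LYP-D3(BJ)/def2-SVP in the gas phase. Outside that comparison, ωB97M-V/def2-TZVP, which benchmarks usually find more accurate, gives this step a reaction energy of -52.1 kcal/mol on the same geometries.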